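The problem as set: the bicyclic ether `C[C@H]1C[C@H]2O[C@@H]12` rearranges to `[CH-]=[O+][C@@H]1C[C@@H]1C`, written with labels as `C[C@H:3]1C[C@H:8]2[O:9][C@@H:7]12>>C[C@H:3]1C[C@H:8]1[O+:9]=[CH-:7]`. How high is the barrier above the reactant, and how long are C3-C8, C3-C7 and C8-C7 at the transition state? The saddle point and the energies at ωB97X-D3/def2-TZVP are those of the data set of Grambow, Pattanaik and Green: electronic energies in the gas phase, each side as the set optimised it. The set checked that the motion of the imaginary mode fits the bonds that change and reports no path followed down from the saddle point. Bond orders (Wiberg, IAO basis) and IAO charges are ours, at B3LYP-D3(BJ)/def2-SVP on the set's geometries, as is any energy named at that level.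

Read the drawn structures to begin. In the reactant C7 belongs to a four-membered carbon ring and to a three-membered ring with O9 and C8. In the product C7 is bonded to O9 alone among the heavy atoms, and C3, C8 and the methylene carbon make a three-membered ring. So C3-C8 forms, while C3-C7 breaks and C8-C7 breaks. The reacting atoms C3, C7 and C8 form a ring of three atoms at the transition state.

What would one expect for the cost? The forecaster reasoned that the product carries a divalent carbon next to oxygen and should be a high-energy species. It thought that opening the fused rings would not pay for this, so the barrier should be that of thermal fragmentations that create carbenes. The forecaster pictured the shift of C3 onto C8 as incomplete at the saddle point, so that C3-C8 should sit between a nonbonded and a bonded distance. It expected C8-C7 to be stretched to a similar extent.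

Now the computed energies. The climb comes out as an 83.0 kcal/mol barrier above the reactant. On this height: the blind forecast of 55.0 kcal/mol for the barrier was 28.0 kcal/mol too low. The two sides differ by a reaction energy of 50.2 kcal/mol. For the way back the calculation finds a reverse barrier above the product that comes to 32.8 kcal/mol.

Next the geometry. The optimised saddle point has C3-C8 at 1.65 Å and C3-C7 at 2.28 Å and C8-C7 at 1.83 Å at the transition state. For the new bond of the small ring, the forecast of 2.05 Å for C3-C8 was 0.40 Å too long. The forecast of 2.10 Å for C8-C7 was 0.27 Å too long. The bond orders answer how far the three bonds have changed: on average the three forming and breaking bonds stand at 71% of their change in bond order, and the transition state is late.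

In short: a barrier of 83.0 kcal/mol above the reactant at ωB97X-D3/def2-TZVP; C3-C8 at 1.65 Å and C3-C7 at 2.28 Å and C8-C7 at 1.83 Å at the transition state.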